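`C[Si](C)(C)[C:8]1=[CH:9][C@@:6]2(C)[N:1]=[N:11][C@@H:4]1[N:7]=[N:10]2`

A methyl group sits on C6 and a hydrogen on C4, and a trimethylsilyl group sits on C8, the carbon bonded to C4, in the reaction as drawn: `C[Si](C)(C)[C:8]1=[CH:9][C@@:6]2(C)[N:1]=[N:11][C@@H:4]1[N:7]=[N:10]2>>C[Si](C)(C)[c:8]1[cH:4][n:11][n:1][c:6](C)[cH:9]1.[N:7]#[N:10]`.

As drawn, from left to right, this step is a retro-Diels-Alder loss of dinitrogen from the bicyclic adduct of an azine and an alkyne.

What is the molecule on the left? The reactant `C[Si](C)(C)[C:8]1=[CH:9][C@:6]2(C)[N:10]=[N:7][C@H:4]1[N:11]=[N:1]2` is a bicycle with C6 and C4 as its bridgeheads. Three two-atom bridges run from C6 to C4: through N1 and N11, through N10 and N7, and through C9 and C8, each pair drawn with a double bond.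

What stands on the right? The product `Cc1cc([Si](C)(C)C)cnn1` is a six-membered ring of four carbons and two neighbouring nitrogens, and it bears the methyl and trimethylsilyl groups. The other product, `[N:7]#[N:10]`, is dinitrogen, made up of N7 and N10.

Which bonds are gone, and which are new? C6-N10 and N7-C4 break, and the bridge of N10 and N7 leaves as dinitrogen. No two atoms that stand apart in the reactant become bonded. With the product ring written in alternating bonds, C6-N1 and C4-N11 rise to double bonds, N11-N1 drops to a single bond, and N10-N7 rises to a triple bond.

Only the level of the energy changes: the geometries are those of B3LYP-D3(BJ)/def2-SVP; reaction energies are differences between the separate, relaxed molecules of the two sides; electronic energies in the gas phase are used throughout. For this step the calculation gives a reaction energy of -61.4 kcal/mol at B3LYP/def2-SVP and of -56.2 kcal/mol at B3LYP-D3(BJ)/def2-SVP: a shift of +5.2 kcal/mol. For this class (44 counted steps), shifts run from +5.0 kcal/mol to +5.3 kcal/mol in eight cases of ten, with a median of +5.1 kcal/mol; this step is among those counted and lies inside that span. Given a further step of the class, the reaction energy at B3LYP-D3(BJ)/def2-SVP is estimated as the one at B3LYP/def2-SVP plus 5.1 kcal/mol, allowing 0.2 kcal/mol, that span's farthest reach from its median; that margin is on the change of level alone. Worked on this step, -61.4 kcal/mol plus 5.1 kcal/mol makes -56.3 kcal/mol; at B3LYP-D3(BJ)/def2-SVP the calculation gives -56.2 kcal/mol, a gap of 0.1 kcal/mol, inside the margin.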